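`C[C:9](=[O:2])[C:6](CC#N)=[C:5]=[O:3].FC(F)(F)[CH:8]=[O:1]>>C[C:9]1=[C:6](CC#N)[C:5](=[O:3])[O:1][C@@H:8](C(F)(F)F)[O:2]1`

`C[C:9](=[O:2])[C:6](c1ccccn1)=[C:5]=[O:3].FC(F)(F)[CH:8]=[O:1]>>C[C:9]1=[C:6](c2ccccn2)[C:5](=[O:3])[O:1][C@H:8](C(F)(F)F)[O:2]1`

The two reactions shown share their class: either one, taken from left to right as drawn, is a [4+2] cycloaddition of an alpha-oxoketene with a carbonyl compound to a 1,3-dioxin-4-one.

One group is swapped between the two drawings: the substituent on C6 is a cyanomethyl group in the cyanomethyl member and a 2-pyridyl group in the 2-pyridyl member. On the left-hand side of each reaction stand two molecules. One is the ketene, with C5 double-bonded to O3 and to C6, and with C6 joined to the ketone carbon C9, which carries O2 and a methyl group. The other is an aldehyde, with C8 double-bonded to O1 and bearing a trifluoromethyl group. On the right-hand side of each reaction stands a single molecule built around a six-membered ring with two ring oxygens. Two bonds form: O2-C8 and C5-O1. C9-C6 rises to a double bond. O2-C9, C6-C5 and C8-O1 each drop to a single bond. The changed group sits on C6 on both sides, directly on an atom whose bonds change: on the left-hand side this is the ketene carbon bonded to C5, and on the right-hand side the ring carbon double-bonded to C9. In the cyanomethyl member the link to C6 is through the methylene carbon, with the cyano group one atom further off. In the 2-pyridyl member the link is through the ring carbon next to the pyridine nitrogen.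

Reactants and products keep the structures optimised at B3LYP-D3(BJ)/def2-SVP, where their harmonic frequencies are computed as well; both reaction energies are defined alike: the difference between the separate, relaxed molecules of the two sides, with the left-hand side subtracted; the four reaction energies are computed at B3LYP-D3(BJ)/def2-SVP for the gas phase; lower means more negative or less positive, and a lower member is named only where the two differ by more than 1.0 kcal/mol; the conditions behind a free energy are an ideal gas at 1 atm for each molecule, and 298.15 K; a product that is one molecule has less free motion than the two reactants had, and only the free energy counts that loss of entropy.

The reaction energies in electronic energy are -37.5 kcal/mol (the cyanomethyl member) and -34.2 kcal/mol (the 2-pyridyl member); the cyanomethyl member's reaction energy is the lower of the two, by 3.3 kcal/mol.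

In free energy the cyanomethyl member shows a reaction energy of -17.1 kcal/mol, the 2-pyridyl member one of -14.6 kcal/mol; the cyanomethyl member's reaction energy is the lower of the two, by 2.5 kcal/mol.

The difference, the 2-pyridyl member's reaction energy less the cyanomethyl member's, is itself a reaction energy: that of a formal exchange, the 2-pyridyl member's reaction run forwards and the cyanomethyl member's run backwards.

On going from electronic energy to free energy the reaction energy of the cyanomethyl member shifts by +20.4 kcal/mol, the one of the 2-pyridyl member by +19.6 kcal/mol; the difference between the two changes by 0.8 kcal/mol, from +3.3 kcal/mol to +2.5 kcal/mol.

The count for this class covers 824 pairs built from 468 reactions: 0.4 kcal/mol is the median size of a difference's change, 19.7 kcal/mol that of a reaction energy's shift; in eight pairs out of ten the change is 0.8 kcal/mol or less; for the 551 pairs that can be ranked in electronic energy, the ranking in free energy is the same in 498, reversed in 3 and too close to call in 50; this pair was itself counted.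

For a pair of the class that was not counted, take the difference as it stands in electronic energy and use that value in free energy: eight pairs out of ten stay within 0.8 kcal/mol; in 498 of the 551 ranked pairs the lower member stays the same; the 0.4 kcal/mol of a difference compares with 19.7 kcal/mol for a reaction energy on its own: at least double; the 0.8 kcal/mol reflects how the differences scatter, not how accurate the harmonic treatment is.

Carried over unchanged, this pair's difference would be off by 0.8 kcal/mol, within the 0.8 kcal/mol allowed; in electronic energy as in free energy, the lower reaction energy belongs to the cyanomethyl member.

How often such an estimate holds was counted on some computed cases of the class; for further cases it may hold less often.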